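The starting material is an allyl vinyl ether: a butenyl group bound through its methylene to an oxygen, and that oxygen bound to a vinyl group whose other end bears a hydroxymethyl group. The product is an aldehyde with a terminal vinyl group.

`C/[CH:4]=[CH:5]/[CH2:3][O:8]/[CH:9]=[CH:2]\CO>>C[C@@H:4]([CH:5]=[CH2:3])[C@@H:2](CO)[CH:9]=[O:8]`

As drawn, C2-C4 forms and O8-C3 breaks, and the reacting atoms make a ring of six at the transition state, a boat.

Reactant end of the path, transition state, product end: in that order, the labelled atoms' IAO charges, at B3LYP-D3(BJ)/def2-SVP, in e: C2 -0.21, -0.20, -0.16; C9 0.04, 0.13, 0.27; O8 -0.34, -0.45, -0.38; C3 -0.03, -0.14, -0.29; C5 -0.18, -0.17, -0.13; C4 -0.12, -0.04, -0.08.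

O8 is the ether oxygen of the drawing, and C3 is the allylic methylene bound to it. In the calculation, the two largest shifts toward negative charge among the labelled atoms on the way to the transition state are O8's and C3's: 0.11 e and 0.11 e. By the transition state about half of the shift in charge on the labelled atoms has taken place.

Bond by bond, the Wiberg order (IAO basis, at B3LYP-D3(BJ)/def2-SVP) at the reactant end of the path, the transition state, the product end: C2-C4 0.00, 0.22, 0.95; O8-C3 0.94, 0.32, 0.00; C9-O8 1.03, 1.39, 1.90; C3-C5 1.02, 1.45, 1.97; C2-C9 1.85, 1.51, 0.98; C5-C4 1.92, 1.51, 1.01.

O8-C3 is the link between the ether oxygen and the butenyl methylene. C2-C4 joins the vinyl carbon that bears the hydroxymethyl group to the butenyl carbon that bears the methyl group. By the computed bond orders, at the transition state O8-C3, which breaks, has gone through 66% of its change in bond order, the most among the bonds that form or break, and C2-C4, which forms, through 23%, the least. The synchronicity at the transition state is 0.51: it is counted only over the bonds that form or break (C2-C4 and O8-C3), not over those that only change their order, and 1 would mean that all of them have gone through the same share of their change in bond order.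

O8 ends up as the aldehyde oxygen, and C3 ends up as the methylene end of the new vinyl group. Reactant end of the path, transition state, product end: in that order, the sum of the Wiberg orders of the changing bonds that end at one atom: O8 (O8-C3 and C9-O8): 1.97, 1.71, 1.90, the transition state's the lowest of the three; C3 (O8-C3 and C3-C5): 1.96, 1.77, 1.97, the transition state's the lowest of the three.

For the passage of this ether through its six-membered boat, the calculation finds a 33.9 kcal/mol barrier in electronic energy above the reactant at its lowest located minimum at ωB97M-V/def2-TZVP//B3LYP-D3(BJ)/def2-SVP in the gas phase.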